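`C[Si:1](C)(C)[N:4](c1ccccc1F)[CH:2]=[O:3]`

As drawn, N4 of the reactant bears three groups: a trimethylsilyl group attached through Si1, a phenyl ring with fluorine on the carbon next to the point of attachment, and a formyl group whose carbon C2 is double-bonded to O3. The reaction as drawn is `C[Si:1](C)(C)[N:4](c1ccccc1F)[CH:2]=[O:3]>>C[Si:1](C)(C)[O:3]/[CH:2]=[N:4]/c1ccccc1F`. As drawn, from left to right, this step is a 1,3-shift of a silyl group from nitrogen to oxygen. In the drawing, Si1-N4 breaks, Si1-O3 forms, N4-C2 rises to a double bond and C2-O3 drops to a single bond.

From these structures alone, the forecaster pictured silicon bridging N4 and O3 at the saddle point. It reasoned that silicon would expand its coordination readily. The forecaster thought the tight bridged arrangement would cost energy. It expected the fluorinated ring to weaken the bond from silicon to nitrogen and so lower the barrier somewhat. The forecaster judged the new silicon-oxygen bond to be stronger than the silicon-nitrogen bond it replaced. It reasoned that a weaker carbon-nitrogen double bond in place of the carbon-oxygen double bond would offset this gain. The forecaster concluded that the silicon-oxygen preference would tip the step downhill.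

To put a figure on the climb, energies are given in electronic energy at ωB97M-V/def2-TZVP//B3LYP-D3(BJ)/def2-SVP in the gas phase, unless something else is named, and a barrier is counted from the reactant at its lowest located minimum. The calculation gives a 19.1 kcal/mol barrier in electronic energy above the reactant at its lowest located minimum at ωB97M-V/def2-TZVP//B3LYP-D3(BJ)/def2-SVP in the gas phase. The blind forecast of 25.0 kcal/mol for the barrier in electronic energy above the reactant at its lowest located minimum at ωB97M-V/def2-TZVP//B3LYP-D3(BJ)/def2-SVP in the gas phase came out 5.9 kcal/mol too high.

Taking the reactant end of the path as the starting point, the same saddle point has a 19.1 kcal/mol barrier in electronic energy above the minimum at the reactant end of the path at ωB97M-V/def2-TZVP//B3LYP-D3(BJ)/def2-SVP in the gas phase.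

The choice of level is the next question. On the geometries optimised at B3LYP-D3(BJ)/def2-SVP, the saddle point's and those of the minima on both sides, the barrier in electronic energy above the reactant at its lowest located minimum in the gas phase comes to 21.2 kcal/mol at B3LYP-D3(BJ)/def2-SVP, 20.2 kcal/mol at M06-2X/6-31G(d), 19.8 kcal/mol at PBE0-D3(BJ)/def2-SVP, 18.5 kcal/mol at PBE0-D3(BJ)/def2-TZVP and 19.1 kcal/mol at ωB97M-V/def2-TZVP. Set against the level of the geometries, in electronic energy in the gas phase, the change from B3LYP-D3(BJ)/def2-SVP to M06-2X/6-31G(d)//B3LYP-D3(BJ)/def2-SVP moves the barrier, counted from the reactant at its lowest located minimum, by 0.9 kcal/mol, which counts as about the same. With the same reference, in electronic energy in the gas phase, the change from B3LYP-D3(BJ)/def2-SVP to PBE0-D3(BJ)/def2-SVP//B3LYP-D3(BJ)/def2-SVP lowers the barrier, counted from the reactant at its lowest located minimum, by 1.3 kcal/mol. The third comparison keeps that reference too: in electronic energy in the gas phase, the change from B3LYP-D3(BJ)/def2-SVP to PBE0-D3(BJ)/def2-TZVP//B3LYP-D3(BJ)/def2-SVP lowers the barrier, counted from the reactant at its lowest located minimum, by 2.6 kcal/mol.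

Solvent enters last, through two continuum models for each of two solvents. Going from the gas phase to a conductor-like polarizable continuum model of acetonitrile at B3LYP-D3(BJ)/def2-SVP, in electronic energy, raises the barrier, counted from the reactant at its lowest located minimum, by 1.2 kcal/mol, while going from the gas phase to the SMD (solvation model based on density) continuum model of acetonitrile at B3LYP-D3(BJ)/def2-SVP, in electronic energy, moves the barrier, counted from the reactant at its lowest located minimum, by 0.7 kcal/mol, which counts as about the same. Going from the gas phase to a conductor-like polarizable continuum model of toluene at B3LYP-D3(BJ)/def2-SVP, in electronic energy, moves the barrier, counted from the reactant at its lowest located minimum, by 0.6 kcal/mol, which counts as about the same, while going from the gas phase to the SMD (solvation model based on density) continuum model of toluene at B3LYP-D3(BJ)/def2-SVP, in electronic energy, moves the barrier, counted from the reactant at its lowest located minimum, by 0.3 kcal/mol, which counts as about the same.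

The step leads to the imidate-type product drawn on the right. The calculation finds a reaction energy in electronic energy between the minima at the two ends of the path at ωB97M-V/def2-TZVP//B3LYP-D3(BJ)/def2-SVP in the gas phase that comes to 2.0 kcal/mol. The path also shows a reaction energy in electronic energy between the minima at the two ends of the path at B3LYP-D3(BJ)/def2-SVP in the gas phase that comes to 4.0 kcal/mol. The two sides have a reaction energy in electronic energy between the separate, relaxed molecules of the two sides at ωB97M-V/def2-TZVP//B3LYP-D3(BJ)/def2-SVP in the gas phase that comes to 2.0 kcal/mol. The blind forecast of -4.0 kcal/mol for the reaction energy in electronic energy between the separate, relaxed molecules of the two sides at ωB97M-V/def2-TZVP//B3LYP-D3(BJ)/def2-SVP in the gas phase came out 6.0 kcal/mol too low.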